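What is the barrier of this step, and which number does the word barrier stand for here? The reaction as drawn is `CC(=O)O/[C:1](=[CH:7]\COC[CH:2]=[CH2:9])[CH:5]=[CH2:4]>>CC(=O)O[C:1]1=[CH:5][CH2:4][CH2:9][C@H:2]2COC[C@H:7]21`. C1 carries the acetoxy group through its ester oxygen, and it stands between C7 and C5. C7 bears one methylene of a tether, and that tether runs through an ether oxygen and a second methylene to C2. C9 and C4 are both methylene ends, and neither bears a substituent. The product holds a six-membered carbon ring fused to a five-membered ring that contains one oxygen. C7-C2 and C4-C9 form, C1-C5 rises to a double bond, and C7-C1, C5-C4 and C2-C9 each drop to a single bond.

As drawn, from left to right, this step is an intramolecular Diels-Alder reaction.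

The forecaster reasoned that the alkene at C2 and C9 carried no activating group and was a poor partner. It thought that the short tether would help by bringing the ends together, but it expected some bending in the forming ring. The forecaster assumed that reaching the reactive folded form from the most stable reactant conformer would add a further cost. For the reaction energy, the forecaster reasoned that turning two pi bonds into two sigma bonds would release energy. It expected the cost of the new bicyclic framework and the lost conjugation to offset part of that gain.

Now to the calculation. Unless something else is named, an energy here is an electronic energy at ωB97M-V/def2-TZVP on geometries from B3LYP-D3(BJ)/def2-SVP in the gas phase and a barrier is counted from the reactant at its lowest located minimum. For this step the calculation finds a barrier that comes to 25.8 kcal/mol above the reactant at its lowest located minimum, in electronic energy at ωB97M-V/def2-TZVP//B3LYP-D3(BJ)/def2-SVP in the gas phase. On the height of this saddle point, the blind forecast of 27.0 kcal/mol for the barrier in electronic energy above the reactant at its lowest located minimum at ωB97M-V/def2-TZVP//B3LYP-D3(BJ)/def2-SVP in the gas phase was 1.2 kcal/mol too high, which counts as a hit.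

The same saddle point can be quoted in other kinds of energy. The zero-point correction brings a barrier that comes to 26.5 kcal/mol above the reactant at its lowest located minimum, in electronic energy with zero-point energy at ωB97M-V/def2-TZVP//B3LYP-D3(BJ)/def2-SVP in the gas phase. Enthalpy gives a barrier that comes to 25.2 kcal/mol above the reactant at its lowest located minimum, in enthalpy at ωB97M-V/def2-TZVP//B3LYP-D3(BJ)/def2-SVP in the gas phase. Harmonic free energy gives a barrier that comes to 29.0 kcal/mol above the reactant at its lowest located minimum, in free energy (harmonic, 1 atm) at ωB97M-V/def2-TZVP//B3LYP-D3(BJ)/def2-SVP in the gas phase. Treating the low modes after Grimme gives a barrier that comes to 28.2 kcal/mol above the reactant at its lowest located minimum, in free energy (low modes after Grimme, 1 atm) at ωB97M-V/def2-TZVP//B3LYP-D3(BJ)/def2-SVP in the gas phase.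

The standard state of a free energy for a dissolved species is the fixed concentration at which each species is counted, in place of a fixed pressure. At that concentration the harmonic treatment comes with a barrier that comes to 29.0 kcal/mol above the reactant at its lowest located minimum, in free energy (harmonic, 1 M) at ωB97M-V/def2-TZVP//B3LYP-D3(BJ)/def2-SVP in the gas phase. The low-mode treatment comes with a barrier that comes to 28.2 kcal/mol above the reactant at its lowest located minimum, in free energy (low modes after Grimme, 1 M) at ωB97M-V/def2-TZVP//B3LYP-D3(BJ)/def2-SVP in the gas phase.

The count also needs a starting point. The minimum at the reactant end of the path is a starting point of its own, and from it the calculation has a barrier that comes to 22.8 kcal/mol above the minimum at the reactant end of the path, in electronic energy at ωB97M-V/def2-TZVP//B3LYP-D3(BJ)/def2-SVP in the gas phase.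

The step ends at the product. It has a reaction energy of -41.2 kcal/mol between the reactant and the product, each at its lowest located minimum, in electronic energy at ωB97M-V/def2-TZVP//B3LYP-D3(BJ)/def2-SVP in the gas phase. The blind forecast of -36.0 kcal/mol for the reaction energy in electronic energy between the reactant and the product, each at its lowest located minimum at ωB97M-V/def2-TZVP//B3LYP-D3(BJ)/def2-SVP in the gas phase was 5.2 kcal/mol too high. The path has a reaction energy of -43.6 kcal/mol between the minima at the two ends of the path, in electronic energy at ωB97M-V/def2-TZVP//B3LYP-D3(BJ)/def2-SVP in the gas phase. The geometry method gives a reaction energy of -40.1 kcal/mol between the minima at the two ends of the path, in electronic energy at B3LYP-D3(BJ)/def2-SVP in the gas phase.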